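At the reactant end of the path, before any bond has started to change, the atoms are still divided between two molecules, and the step as drawn runs `CN=[C:8]=[N:2]C.[O:7]=[CH:1][OH:3]>>C/N=[C:8](/[NH:2]C)[O:7][CH:1]=[O:3]`. The step drawn here, read from left to right, is an addition of a carboxylic acid to a carbodiimide over a ring of six, giving the O-acylisourea.

One molecule, `CN=[C:8]=[N:2]C`, is a carbodiimide with a methyl group on each nitrogen. Its central carbon, C8, has two double bonds, one to N2 and one to the second nitrogen, and it bears no hydrogen. N2 carries one of the methyl groups and, as drawn, no hydrogen; the second nitrogen carries the other methyl group and has no label. The other molecule, `[O:7]=[CH:1][OH:3]`, is formic acid. Its carbon, C1, has a double bond to O7, a single bond to O3 and one hydrogen, and no carbon group stands on it. H3 is the acid hydrogen, bonded to O3. Neither molecule carries a formal charge as drawn.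

Two bonds form and one breaks. O3-H3 breaks, and H3 passes to the nitrogen of the carbodiimide, where N2-H3 forms. The carbonyl oxygen of the acid, O7, becomes bonded to the central carbon, and C8-O7 is the new bond between the two molecules. The drawing also moves double bonds. N2-C8 drops to a single bond, O7-C1 drops to a single bond, and C1-O3 rises to a double bond. The double bond from C8 to the second nitrogen stays as drawn. The two oxygens of the acid thus exchange roles: O3 begins as the oxygen that holds the hydrogen and ends as the carbonyl oxygen, while O7 begins as the carbonyl oxygen and ends as the link between C1 and C8.

The drawing fixes which atoms end up joined to which, and it gives the two ends of the path. The product is `C/N=[C:8](/[NH:2]C)[O:7][CH:1]=[O:3]`, again with no formal charge. Its C8 has three neighbours: O7, N2 and the second nitrogen, which still bears its methyl group. N2 now carries its methyl group, the former H3 and C8. C1 keeps its hydrogen and stands between O7 and O3.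

Energies are electronic, at B3LYP-D3(BJ)/def2-SVP in the gas phase, counted from the complex of the two partners; how far a bond has come means the share made of its change in Wiberg bond order between the path's two ends. The step has a barrier of 14.8 kcal/mol and a reaction energy of -5.9 kcal/mol. At the saddle point N2-H3 measures 1.15 Å (bond order 0.57), C8-O7 measures 2.13 Å (bond order 0.21) and O3-H3 measures 1.37 Å (bond order 0.29). There the three forming and breaking bonds have come 49% of their way on the mean; in its class, 47 steps computed alike, the median is 48% and eight of ten lie between 43% and 51%: this step lies inside that span. These steps split at their median reaction energy, -5.9 kcal/mol: the more downhill half has its saddle points at a median of 47%, the other half at 50%: in this class the bonds have come less far at the saddle points of the more downhill steps; this step is of the more downhill half. Three classes computed alike, in the order of their median reaction energies, each with that median and with the median of how far the bonds have come at its saddle points: 258 steps of the kind a 1,3-dipolar cycloaddition of a nitrone to an alkyne: -43.2 kcal/mol, 31%; 198 steps of the kind a transfer of two hydrogens from formic acid to a carbonyl group, drawn as one step: -17.6 kcal/mol, 42%; this step's own class, 47 steps: -5.9 kcal/mol, 48%. On a next step of this step's class allow for 5 points to either side of the class's median: eight of ten or more of its steps lie within that; less far the more downhill that next step is.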